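A: The first look goes to this drawing: `O([C@@:7](Oc1ccccc1)([NH+:3](C[C@@H](O)[C@H](O)C=C)C[C@H]([C@@H](C=C)O)O)[O-:1])C(C)(C)C.c1ccc[c:4]([nH:11]1)=[O:8]>>C([C@H]([C@@H](C=C)O)O)[N:3]([C@:7](Oc1ccccc1)(OC(C)(C)C)[OH:1])C[C@@H](O)[C@@H](C=C)O.c1[n:11][c:4](ccc1)[OH:8]`. The forecaster thought that the pyridone should act as a shuttle bridging two sites of the substrate.

B: What can be read off the drawing itself?

A: N3 carries H3 and the positive charge, and O1 on C7 carries the negative one. C7 also bears N3, a phenoxy oxygen and a tert-butoxy oxygen. N3-H3 and N11-H11 break, while O1-H11 and H3-O8 form.

B: And the two sites?

A: The forecaster reasoned that N11 should hand H11 to the alkoxide O1, and that O8 should take H3 from the ammonium N3.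

B: What energy did it have in mind for that?

A: The forecaster reasoned that charge separation within one small unit should be very costly, so that neutralising it should release much energy. It expected O1 to be much stronger as a base than N11-H11 as an acid. H11 should therefore shift with ease.

B: And the other proton?

A: The forecaster judged that the proton on N3 should be quite acidic because C7 bears three electronegative oxygens. It reasoned that O8 should gain basicity as soon as N11 loses H11, since the ring would then resemble a pyridonate.

B: So what kind of barrier?

A: The forecaster expected an early and strongly downhill step. Its barrier should be mostly the cost of compressing the ring of contacts and moving the heavy atoms closer.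

B: And the two protons at the saddle point?

A: It expected H11 to be largely shifted toward O1, and it expected H3 to be only moderately stretched from N3.

B: Now the calculation. What is the step, as drawn?

A: What happens here is a proton relay by way of 2-pyridone which converts a zwitterionic tetrahedral adduct into the neutral one. A neural network potential named OrbMol v2 produced both energies and geometries. The measure is gas-phase electronic energy, from the reactant-side minimum, except where stated; at the reactant end the molecules form one complex.

B: How high is it?

A: The calculation comes to a barrier of 6.8 kcal/mol. The blind forecast of 2.5 kcal/mol for the barrier turned out 4.3 kcal/mol too low. The barrier belongs to a single starting conformer.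

B: On to geometry. What do the two bonds that break look like on the reactant side?

A: Here we have an N3-H3 separation of 1.04 Å at the path's reactant end and N11-H11 at 1.04 Å at the path's start. The product side has O1-H11 at 0.99 Å at the end of the path and H3-O8 at 1.00 Å in the path's last minimum.

B: And around H11 in the transition state?

A: The computed structure has O1-H11 at 1.13 Å at the saddle. The forecast of 1.15 Å for O1-H11 proved 0.02 Å too long. On the other side of H11 stands N11-H11 at 1.39 Å at the transition state.

B: Can you put a second measure on those two?

A: GFN2-xTB gave the Wiberg bond orders. The calculation assigns O1-H11 with a bond order of 0.54 in the transition state and N11-H11 with a bond order of 0.32. The same structure carries C7-O1 with a bond order of 1.12 and O8-C4 with a bond order of 1.37.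

B: That leaves H3.

A: On the oxygen side the structure has an H3-O8 length of 1.49 Å in the transition structure, and the bond there comes with H3-O8 with a bond order of 0.20. The nitrogen side comes with N3-H3 with a bond order of 0.69. The geometry there gives N3-H3 at 1.10 Å in the transition structure. The guess of 1.15 Å for N3-H3 came out 0.05 Å too long. The potential aims to copy ωB97M-V/def2-TZVPD. The energy of the saddle point was lowered by three tenths of a kcal/mol, to match DFT on steps of this kind.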